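Molecule A, `c1[cH:7][c:5]([c:2]([Cl:4])cc1)-[c:3]1[n:6](C(COC)COC)c2nc(C)nc(c2[n:1]1)N1CCN(CC1)CC`, has a benzene ring bonded through C5 to C3 of the imidazole ring of a purine, and molecule B, `[cH:14]1[c:8]([c:12](sc1Cl)[Cl:15])-[c:9]1[c:16]([CH:13]2C(C(=O)OC)=C(NC(=C2C(=O)OC)C)C)c[nH][n:10]1`, has a thiophene bonded through C8 to C9 of a pyrazole.

The step, each time, is the passage of two joined aromatic rings through a common plane. In each drawing the axis is a single bond between ring atoms, and each ring brings two neighbours to that axis. Both geometries and energies were produced by the neural network potential OrbMol v2.

At the moving part the two drawings share a pattern: the ring with the chlorine faces a ring with a bare nitrogen and a branch. They differ in the rings and in the branch. The chlorine stands on a benzene in molecule A and on a thiophene, with sulfur in the ring, in molecule B. The branch stands on a ring nitrogen in molecule A and on a ring carbon in molecule B. In molecule A that branch carbon holds two methoxymethyl arms, and in molecule B it is the carbon of a dihydropyridine ring that bears H13.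

Of the four atoms beside the axis of molecule A, C2 bears a chlorine, C7 bears a hydrogen, N6 bears a branched alkyl carbon and N1 is bare. At the saddle point C2 of molecule A faces N1 and C7 faces N6. On the edge where C2 of molecule A faces N1, the closest contact at the transition state is Cl4···N1 at 2.82 Å. The twist of one ring against the other of molecule A is about 75° in the form it leaves, 6° at the saddle point and about 65° in the form it reaches. The potential aims to copy ωB97M-V/def2-TZVPD.

The same reading now applies to the second drawing, where H14 sits on C14. Of the four atoms beside the axis of molecule B, N10 is bare, C16 bears a branched alkyl carbon, C14 bears a hydrogen and C12 bears a chlorine. In the flat form of molecule B C16 lines up with C14, and N10 with C12. The torsion angle C16-C9-C8-C12 of molecule B measures 180° in the transition structure. At the saddle point, where C16 of molecule B meets C14, H13···H14 is down to 1.78 Å. Where N10 of molecule B passes C12, N10···Cl15 closes to 2.97 Å at the saddle point. The angle between the two ring planes of molecule B goes from about 45° in the form it leaves to 0° in the transition structure and to about 45° in the form it reaches. C9-C8 of molecule B is 1.47 Å at all three points. In the form it leaves the angle N10-C9-C8 of molecule B is 120°, at the saddle point 119°, in the form it reaches 120°.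

The energies complete the answer. The zero is the first minimum, in gas-phase electronic energy. The two paths cross a saddle point 13.7 kcal/mol above the start for molecule A and a saddle point 4.0 kcal/mol above the start for molecule B. A single starting conformer stands behind each barrier. The second minimum of molecule A sits 1.4 kcal/mol above the first. The end of molecule B lies at 0.1 kcal/mol against the start, which counts as level. A single way over the top was found for each molecule, and others may exist. The two saddle points can now be set side by side. From molecule B to molecule A the barrier goes up by 9.7 kcal/mol.

Away from the axis, molecule A carries an ethylpiperazine and a methyl group on the purine, while molecule B carries two methyl esters and two methyl groups on the dihydropyridine and a second chlorine on the thiophene. These molecules differ in more than the groups beside the axis.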